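`CCC(=O)c1cccc[n:5]1.C[C:4]1(C(F)(F)F)[O:3][O:6]1`

Which bonds have to be made and which broken among N5, O3, O6 and C4 in `CCC(=O)c1cccc[n:5]1.C[C:4]1(C(F)(F)F)[O:3][O:6]1>>CCC(=O)c1cccc[n+:5]1[O-:3].C[C:4](C(F)(F)F)=[O:6]`?

As drawn, from left to right, this step is an oxidation of a pyridine at nitrogen to its N-oxide by a dioxirane.

On the product side, N5-O3 is a new bond. O3-O6, an oxygen-oxygen single bond, is gone, and so is O3-C4. O6-C4 rises to a double bond.

Which atom changes partners? O3 passes from C4 and O6 to N5.

What is the molecule that receives it? The pyridine `CCC(=O)c1cccc[n:5]1` has a six-membered ring of five carbons and one nitrogen. The ring nitrogen is N5, and its two neighbours are ring carbons. One of them bears a hydrogen. The other carries a propanoyl group, joined to the ring through its carbonyl carbon, with an ethyl chain on the far side of that carbonyl.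

What is the molecule that gives it up? The dioxirane `C[C:4]1(C(F)(F)F)[O:3][O:6]1` has a three-membered ring of one carbon and two oxygens. The ring carbon is C4 and the ring oxygens are O3 and O6. C4 carries a methyl group and a trifluoromethyl group, and it bears no hydrogen.

What stands on the right? The N-oxide `CCC(=O)c1cccc[n+:5]1[O-:3]` has three neighbours on N5: the two ring carbons and O3. It is drawn with a formal positive charge on N5 and a formal negative charge on O3, and O3 is bonded to N5 alone. The other product, `C[C:4](=[O:6])C(F)(F)F`, is trifluoroacetone, a ketone with C4 as its carbonyl carbon and O6 as its carbonyl oxygen.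

A reaction energy is the difference between the separate, relaxed molecules of the two sides; electronic energies in the gas phase are used throughout; the geometries come from B3LYP-D3(BJ)/def2-SVP and stay the same at both levels.

This step's reaction energy is -32.3 kcal/mol at B3LYP-D3(BJ)/def2-SVP and -24.6 kcal/mol at ωB97M-V/def2-TZVP: the reaction energy shifts by +7.7 kcal/mol.

Among the 36 steps counted for this class, the median shift is +6.8 kcal/mol, with eight of ten between +6.2 kcal/mol and +7.7 kcal/mol; this step is among those counted and lies at the upper end of that span.

On a further step of the class, its reaction energy at B3LYP-D3(BJ)/def2-SVP plus 6.8 kcal/mol stands for the one at ωB97M-V/def2-TZVP, allowing 0.9 kcal/mol (how far that span reaches from its median); it is the shift's spread that the margin measures: how near either level comes to the true value is another matter.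

Applied to this step, the rule turns -32.3 kcal/mol into -25.5 kcal/mol (plus 6.8 kcal/mol), where ωB97M-V/def2-TZVP gives -24.6 kcal/mol; the two values lie 0.9 kcal/mol apart, inside the margin; taken over unchanged, the value at B3LYP-D3(BJ)/def2-SVP would lie 7.7 kcal/mol from the one at ωB97M-V/def2-TZVP.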